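`CC[S+:2]([CH2:7][CH3:8])[CH-:6]c1cc(F)cc(F)c1`

S2 carries a formal positive charge and two ethyl groups, and its neighbour C6 carries a formal negative charge, one hydrogen and a phenyl ring with two fluorine atoms. In one of the ethyl groups, C7 is the methylene carbon on S2, and C8 is the methyl carbon that bears H8. The step as drawn is `CC[S+:2]([CH2:7][CH3:8])[CH-:6]c1cc(F)cc(F)c1>>[CH2:8]=[CH2:7].CC[S:2][CH2:6]c1cc(F)cc(F)c1`. As drawn, from left to right, this step is an alpha',beta elimination of a free sulfonium ylide over five centres, the ylide carbon taking the beta hydrogen, giving an alkene and a sulfide. H8-C6 forms, while H8-C8 and C7-S2 break, and C8-C7 rises to a double bond.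

The forecaster reasoned that the ring on C6 would spread the carbanion charge and make C6 a weaker base, which would raise the barrier. Sulfur next to C6 was thought to add to this. The forecaster expected a cost from the bent path of the moving hydrogen, and it expected no extra activation at the primary hydrogen on C8. Against this, a weak carbon-sulfur bond should stretch easily, and the growing pi bond should supply driving force in the later part of the path. The forecaster judged the charge-separated reactant to be high in energy. The lost carbon-sulfur sigma bond should be partly repaid by the pi bond, and the collapse of the charge separation should add a real gain. The forecaster concluded that the step should release energy.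

The level is ωB97M-V/def2-TZVP//B3LYP-D3(BJ)/def2-SVP in the gas phase, the energies are given in electronic energy and a barrier is counted from the reactant at its lowest located minimum, unless something else is named. For the saddle point, the calculation gives a 24.6 kcal/mol barrier at ωB97M-V/def2-TZVP//B3LYP-D3(BJ)/def2-SVP in the gas phase, in electronic energy, above the reactant at its lowest located minimum. The blind forecast of 30.0 kcal/mol for the barrier in electronic energy above the reactant at its lowest located minimum at ωB97M-V/def2-TZVP//B3LYP-D3(BJ)/def2-SVP in the gas phase lies 5.4 kcal/mol over the calculated value.

Zero-point vibration is the first term to enter, with a 22.1 kcal/mol barrier at ωB97M-V/def2-TZVP//B3LYP-D3(BJ)/def2-SVP in the gas phase, in electronic energy with zero-point energy, above the reactant at its lowest located minimum. The enthalpy of activation is the heat content of the saddle point minus that of the reactant, each being the electronic energy plus its zero-point and thermal energy. The thermal terms come next, with a 21.6 kcal/mol barrier at ωB97M-V/def2-TZVP//B3LYP-D3(BJ)/def2-SVP in the gas phase, in enthalpy, above the reactant at its lowest located minimum. Free energy brings a 22.9 kcal/mol barrier at ωB97M-V/def2-TZVP//B3LYP-D3(BJ)/def2-SVP in the gas phase, in free energy (harmonic, 1 atm), above the reactant at its lowest located minimum. Changing the standard state gives a 22.9 kcal/mol barrier at ωB97M-V/def2-TZVP//B3LYP-D3(BJ)/def2-SVP in the gas phase, in free energy (harmonic, 1 M), above the reactant at its lowest located minimum. A separate handling of the low modes yields a 22.6 kcal/mol barrier at ωB97M-V/def2-TZVP//B3LYP-D3(BJ)/def2-SVP in the gas phase, in free energy (low modes after Grimme, 1 atm), above the reactant at its lowest located minimum. With that handling and the other standard state, the step shows a 22.6 kcal/mol barrier at ωB97M-V/def2-TZVP//B3LYP-D3(BJ)/def2-SVP in the gas phase, in free energy (low modes after Grimme, 1 M), above the reactant at its lowest located minimum.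

The path ends in a reaction energy of -19.8 kcal/mol at ωB97M-V/def2-TZVP//B3LYP-D3(BJ)/def2-SVP in the gas phase, in electronic energy, between the minima at the two ends of the path. The same two minima have a reaction energy of -21.3 kcal/mol at B3LYP-D3(BJ)/def2-SVP in the gas phase, in electronic energy, between the minima at the two ends of the path. The overall step comes to a reaction energy of -17.4 kcal/mol at ωB97M-V/def2-TZVP//B3LYP-D3(BJ)/def2-SVP in the gas phase, in electronic energy, between the separate, relaxed molecules of the two sides. The blind forecast of -15.0 kcal/mol for the reaction energy in electronic energy between the separate, relaxed molecules of the two sides at ωB97M-V/def2-TZVP//B3LYP-D3(BJ)/def2-SVP in the gas phase lies 2.4 kcal/mol over the calculated value.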